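For the step `C[C:10]#[N+:8][CH-:7][C:5](Oc1ccccc1)=[C:6](C)[CH3:1]>>C/[CH:10]=[N:8]/[CH:7]=[C:5](/Oc1ccccc1)[C:6](C)=[CH2:1]`, which bonds change between which atoms, and what barrier belongs to it? The bond H1-C10 has to be made and the bond H1-C1 has to be broken. As drawn, from left to right, this step is a [1,6] shift of hydrogen from a methyl group, cis to the dipole on the far carbon of the vinyl group, to the nitrile carbon of a C-vinyl nitrile ylide, giving a 2-azatriene. The reactant `C[C:10]#[N+:8][CH-:7][C:5](Oc1ccccc1)=[C:6](C)[CH3:1]` is written with a formal positive charge on N8 and a formal negative charge on C7. N8 has two neighbours, C10 and C7, and carries no hydrogen. C10 carries a methyl group and a triple bond to N8, and it has no hydrogen as drawn. C7 carries one hydrogen and is joined to C5. C5 bears a phenoxy group, attached through its oxygen, and a double bond to C6. C6 carries a methyl group and also C1, the carbon of a second methyl group, with H1 among its three hydrogens. H1 passes from C1 to C10, and C10 in the product `[CH2:1]=[C:6](C)/[C:5](=[CH:7]\[N:8]=[CH:10]\C)Oc1ccccc1` carries that one hydrogen beside its methyl group. The product has no formal charge, and a double bond joins C10 to N8. C1 keeps two hydrogens and is a methylene end, and C1-C6 rises to a double bond. C6-C5 drops to a single bond. C5-C7 rises to a double bond. Every barrier here is an electronic energy at B3LYP-D3(BJ)/def2-SVP; the zero of every barrier is the reactant at its lowest located minimum; a solvent model enters by single points alone, on the geometries optimised in the gas phase. This step's barrier is 14.6 kcal/mol in a conductor-like polarizable continuum model of acetonitrile and 15.2 kcal/mol in the SMD (solvation model based on density) continuum model of acetonitrile: the change of model shifts the barrier by +0.6 kcal/mol. With 166 steps of this class counted, the shifts centre on a median of +0.6 kcal/mol, with eight of ten inside +0.5 kcal/mol to +0.8 kcal/mol; this step, itself counted, lies within that span. If a further step of this class is in question, to get the barrier in the SMD model of acetonitrile, add 0.6 kcal/mol to the one in the conductor-like model of acetonitrile, the margin being 0.2 kcal/mol (so far does the span reach from its median); no error of a continuum model is in that margin, only the spread of the shift. Put to this step, the rule gives 14.6 kcal/mol plus 0.6 kcal/mol, or 15.2 kcal/mol: to the tenth the barrier computed in the SMD model of acetonitrile; without the 0.6 kcal/mol of the rule the gap is 0.6 kcal/mol.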